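Here is the step: `CCC/[CH:8]=[N+:3]1\CCC(=O)[N-:9]1.C[N:2]=[CH2:6]>>CCC[C@H:8]1[N:3]2CCC(=O)[N:9]2[CH2:6][N:2]1C`. Two bonds have to form, C8-N2 and N9-C6. C8-N3 drops to a single bond. N2-C6 drops to a single bond too. As drawn, N3 carries the positive charge and N9 the negative one. The propyl chain stands on C8 and the methyl group on N2. Both formal charges are gone in the product, `CCC[C@@H]1N(C)CN2C(=O)CCN12`. It has two five-membered rings that share a nitrogen-nitrogen bond.

As drawn, from left to right, this step is a 1,3-dipolar cycloaddition of an azomethine imine to an imine.

Now the questions. How high is the climb to the saddle point? What becomes of that number when the kind of energy changes? And what when the level or the medium changes?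

I need a convention before I quote anything. Unless something else is named, barriers are counted from the separated molecules and given in electronic energy, in the gas phase, at ωB97M-V/def2-TZVP//B3LYP-D3(BJ)/def2-SVP. On that footing the calculation gives a barrier of 6.9 kcal/mol at ωB97M-V/def2-TZVP//B3LYP-D3(BJ)/def2-SVP in the gas phase, in electronic energy, above the separated molecules.

That is my starting point. I go one kind of energy at a time. Zero-point energy comes in now, and I arrive at a barrier of 9.2 kcal/mol at ωB97M-V/def2-TZVP//B3LYP-D3(BJ)/def2-SVP in the gas phase, in electronic energy with zero-point energy, above the separated molecules. The step to enthalpy brings a barrier of 8.2 kcal/mol at ωB97M-V/def2-TZVP//B3LYP-D3(BJ)/def2-SVP in the gas phase, in enthalpy, above the separated molecules. I turn to free energy. Here I find a barrier of 22.7 kcal/mol at ωB97M-V/def2-TZVP//B3LYP-D3(BJ)/def2-SVP in the gas phase, in free energy (harmonic, 1 atm), above the separated molecules.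

The soft vibrations are my next concern. The treatment of low modes after Grimme places each vibration's entropy between that of a harmonic oscillator and that of a free rotor, closer to the rotor the softer the vibration, while zero-point energy and enthalpy stay harmonic. With that treatment I have a barrier of 22.4 kcal/mol at ωB97M-V/def2-TZVP//B3LYP-D3(BJ)/def2-SVP in the gas phase, in free energy (low modes after Grimme, 1 atm), above the separated molecules.

Now I change the standard state. The harmonic treatment then shows a barrier of 20.8 kcal/mol at ωB97M-V/def2-TZVP//B3LYP-D3(BJ)/def2-SVP in the gas phase, in free energy (harmonic, 1 M), above the separated molecules. The treatment after Grimme shows a barrier of 20.6 kcal/mol at ωB97M-V/def2-TZVP//B3LYP-D3(BJ)/def2-SVP in the gas phase, in free energy (low modes after Grimme, 1 M), above the separated molecules.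

Next I keep the structures and change the level. With the saddle point and the minima on both sides kept as optimised at B3LYP-D3(BJ)/def2-SVP, the barrier in electronic energy above the separated molecules in the gas phase comes to 4.1 kcal/mol at B3LYP-D3(BJ)/def2-SVP, 5.8 kcal/mol at M06-2X/6-311+G(d,p), 8.2 kcal/mol at M06-2X/def2-TZVP, 6.1 kcal/mol at PBE0-D3(BJ)/def2-TZVP and 6.9 kcal/mol at ωB97M-V/def2-TZVP.

I take the shifts one by one. With B3LYP-D3(BJ)/def2-SVP as the reference, M06-2X/6-311+G(d,p)//B3LYP-D3(BJ)/def2-SVP gives a barrier, counted from the separated molecules, that is 1.7 kcal/mol higher, in electronic energy in the gas phase. Next, with B3LYP-D3(BJ)/def2-SVP as the reference, M06-2X/def2-TZVP//B3LYP-D3(BJ)/def2-SVP gives a barrier, counted from the separated molecules, that is 4.1 kcal/mol higher, in electronic energy in the gas phase. Then, with B3LYP-D3(BJ)/def2-SVP as the reference, PBE0-D3(BJ)/def2-TZVP//B3LYP-D3(BJ)/def2-SVP gives a barrier, counted from the separated molecules, that is 2.0 kcal/mol higher, in electronic energy in the gas phase.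

The medium comes last. Four continuum settings remain, and I go through them in turn. At B3LYP-D3(BJ)/def2-SVP, in electronic energy, a conductor-like polarizable continuum model of acetonitrile in place of the gas phase raises the barrier, counted from the separated molecules, by 6.1 kcal/mol. Beside that, at B3LYP-D3(BJ)/def2-SVP, in electronic energy, the SMD (solvation model based on density) continuum model of acetonitrile in place of the gas phase raises the barrier, counted from the separated molecules, by 5.0 kcal/mol. I move on to the other solvent. At B3LYP-D3(BJ)/def2-SVP, in electronic energy, a conductor-like polarizable continuum model of toluene in place of the gas phase raises the barrier, counted from the separated molecules, by 3.1 kcal/mol. Finally, at B3LYP-D3(BJ)/def2-SVP, in electronic energy, the SMD (solvation model based on density) continuum model of toluene in place of the gas phase raises the barrier, counted from the separated molecules, by 2.1 kcal/mol.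

Where does the step lead?

The step has a reaction energy of -23.4 kcal/mol at B3LYP-D3(BJ)/def2-SVP in the gas phase, in electronic energy, between the minima at the two ends of the path.

It also has a reaction energy of -27.9 kcal/mol at ωB97M-V/def2-TZVP//B3LYP-D3(BJ)/def2-SVP in the gas phase, in electronic energy, between the minima at the two ends of the path. This step's numbers are for its exo transition state.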